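`CS(=O)(=O)[C:1]([CH:5]=[CH2:4])=[CH2:3].COCC[CH:6]=[O:2]`

The methylsulfonyl group sits on C1 of `CS(=O)(=O)[C:1]([CH:5]=[CH2:4])=[CH2:3]`. That carbon is joined to the methylene end C3 on one side and to C5 on the other, and C5 is bonded to the other methylene end, C4. No group beyond hydrogen sits on C3 or C4. The other molecule, `COCC[CH:6]=[O:2]`, is an aldehyde: its carbonyl carbon C6 carries one hydrogen and a methoxyethyl chain, and its oxygen is O2. The chain is attached directly at C6, a reacting atom, with its own oxygen two carbons away.

Drawn out, the step is `CS(=O)(=O)[C:1]([CH:5]=[CH2:4])=[CH2:3].COCC[CH:6]=[O:2]>>COCC[C@@H:6]1[CH2:4][CH:5]=[C:1](S(C)(=O)=O)[CH2:3][O:2]1`.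

The step drawn here, read from left to right, is a hetero-Diels-Alder reaction of a diene with a heterodienophile.

Two bonds form, C4-C6 and C3-O2, and they close a ring through C6, C4, C5, C1, C3 and O2. In the product C5-C1 rises to a double bond, and the methylsulfonyl group stays on C1. C4-C5 drops to a single bond, C1-C3 drops to a single bond, and C6-O2 drops to a single bond. At the saddle point the reacting atoms form a ring of six atoms, and the shape is exo.

The saddle point and the minima on both sides were optimised at B3LYP-D3(BJ)/def2-SVP, and every other level here is a single point on those geometries. How high is the barrier to this step, and how far apart do the levels put it? And what does each level make of the energy between the two sides?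

Unless something else is named, an energy here is an electronic energy at B3LYP-D3(BJ)/def2-SVP in the gas phase and a barrier is counted from the separated molecules.

The shifts come before the barriers themselves. What does a new basis set alone do to the barrier? Set against B3LYP-D3(BJ)/def2-SVP, B3LYP-D3(BJ)/def2-TZVP//B3LYP-D3(BJ)/def2-SVP raises the barrier, counted from the separated molecules, by 5.2 kcal/mol; both barriers are in electronic energy in the gas phase. And a different functional on that basis set? Set against B3LYP-D3(BJ)/def2-SVP, PBE0-D3(BJ)/def2-TZVP//B3LYP-D3(BJ)/def2-SVP raises the barrier, counted from the separated molecules, by 2.3 kcal/mol; both barriers are in electronic energy in the gas phase. What does a third functional do on the basis set of the geometry? Set against B3LYP-D3(BJ)/def2-SVP, ωB97X-D/def2-SVP//B3LYP-D3(BJ)/def2-SVP raises the barrier, counted from the separated molecules, by 3.6 kcal/mol; both barriers are in electronic energy in the gas phase. And that third functional with yet another basis set? Set against B3LYP-D3(BJ)/def2-SVP, ωB97X-D/6-311+G(d,p)//B3LYP-D3(BJ)/def2-SVP raises the barrier, counted from the separated molecules, by 6.5 kcal/mol; both barriers are in electronic energy in the gas phase.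

Now the barriers, taken in the same order. The starting figure for this step is a 13.5 kcal/mol barrier at B3LYP-D3(BJ)/def2-SVP in the gas phase, in electronic energy, above the separated molecules. The first single point brings an 18.7 kcal/mol barrier at B3LYP-D3(BJ)/def2-TZVP//B3LYP-D3(BJ)/def2-SVP in the gas phase, in electronic energy, above the separated molecules. Next in line stands a 15.8 kcal/mol barrier at PBE0-D3(BJ)/def2-TZVP//B3LYP-D3(BJ)/def2-SVP in the gas phase, in electronic energy, above the separated molecules. The third single point brings a 17.1 kcal/mol barrier at ωB97X-D/def2-SVP//B3LYP-D3(BJ)/def2-SVP in the gas phase, in electronic energy, above the separated molecules. The fourth closes the series with a 20.0 kcal/mol barrier at ωB97X-D/6-311+G(d,p)//B3LYP-D3(BJ)/def2-SVP in the gas phase, in electronic energy, above the separated molecules.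

Now the reaction energies, in the same order of levels. The calculation starts from a reaction energy of -30.2 kcal/mol at B3LYP-D3(BJ)/def2-SVP in the gas phase, in electronic energy, between the separate, relaxed molecules of the two sides. The first single point brings a reaction energy of -24.2 kcal/mol at B3LYP-D3(BJ)/def2-TZVP//B3LYP-D3(BJ)/def2-SVP in the gas phase, in electronic energy, between the separate, relaxed molecules of the two sides. Next in line stands a reaction energy of -34.6 kcal/mol at PBE0-D3(BJ)/def2-TZVP//B3LYP-D3(BJ)/def2-SVP in the gas phase, in electronic energy, between the separate, relaxed molecules of the two sides. The third single point brings a reaction energy of -35.9 kcal/mol at ωB97X-D/def2-SVP//B3LYP-D3(BJ)/def2-SVP in the gas phase, in electronic energy, between the separate, relaxed molecules of the two sides. The fourth closes the series with a reaction energy of -31.0 kcal/mol at ωB97X-D/6-311+G(d,p)//B3LYP-D3(BJ)/def2-SVP in the gas phase, in electronic energy, between the separate, relaxed molecules of the two sides.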